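Every bond stays put here, and the start and end of each step share one drawing. My two molecules are `c1c[cH:5][c:2]2c(cc[cH:1][c:3]2-[c:7]2[cH:4]c(-c3cccc4c3cccc4)c(c(c(O)[c:6]2O)=O)O)c1`, case A, moving about C3-C7, and `C1N(C(=O)c2c(c[c:15]([OH:9])[c:13](-[n:12]3[c:11]4[cH:10]ccc(c4c[cH:17]3)C(OC)=O)[cH:16]2)O)Cc2c1cccc2`, case B, moving about N12-C13. In each the step is the passage of two linked aromatic rings through a common plane. Alike at the axis: in both, a fused ring system sits on one end and a single ring on the other. Both energies and geometries were taken from the neural network potential OrbMol v2. Unlike at the axis: C3-C7 ties a six-membered ring of a naphthalene group to a seven-membered ring carrying a carbonyl, whereas N12-C13 ties the nitrogen of a five-membered ring to a benzene ring. The molecules differ in more than the groups beside the axis. Away from the axis, the seven-membered ring of the first molecule holds a second naphthalene group and two of its three hydroxy groups, while the second molecule has a methyl ester on its fused benzene ring and, on its single ring, an amide whose nitrogen sits in another five-membered ring fused to benzene.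

Take the first one, and watch which atoms have to pass each other. Of the four atoms beside the axis of case A, C2 belongs to a fused ring, C1 bears a hydrogen, C6 bears a hydroxy group and C4 bears a hydrogen. Going through the plane brings C2 of case A past C4 and C1 past C6. The twist about C3-C7 of case A goes from about 75° in the form it leaves to 14° at the saddle and to about 70° in the form it reaches. At the saddle point, where C2 of case A meets C4, H5···H4 is down to 1.61 Å. The zero is the starting form, with gas-phase electronic energy. The step climbs to a saddle point 23.0 kcal/mol above the start for case A. A single starting conformer stands behind each barrier. The end of case A lies at 0.2 kcal/mol against the start, which counts as level. The potential aims to copy ωB97M-V in def2-TZVPD.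

On to the second. Around N12-C13 of case B, C17 bears a hydrogen, C11 belongs to a fused ring, C16 bears a hydrogen and C15 bears a hydroxy group. Going through the plane brings C11 of case B past C16 and C17 past C15. At the saddle point the angle between the two ring planes of case B comes to 3°; it is about 65° in the form it leaves and about 60° in the form it reaches. The torsion C11-N12-C13-C15 of case B measures 175° at the saddle point. Where C11 of case B passes C16, H10···H16 closes to 1.65 Å in the transition state. At the transition state, where C17 of case B meets C15, H17···O9 is down to 1.98 Å. In the form it leaves N12-C13 of case B is 1.42 Å, at the transition state 1.43 Å, in the form it reaches 1.42 Å. In the form it leaves the angle C11-N12-C13 of case B is 125°, at the saddle point 129°, in the form it reaches 126°. The crossing costs an 11.5 kcal/mol barrier for case B. The end of case B lies at 0.6 kcal/mol against the start, which counts as level. A single transition state was computed for each molecule, and more may exist. Now I can set the pair side by side. Case B passes over a barrier 11.5 kcal/mol lower than that of case A.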